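A: Take `C[Se][C@H]1C[C@@H:7]2[CH:2]=[N:6][C@@:1]1(c1ccccc1)[N:9]=[N:5]2>>C[Se][C@H]1C[CH:7]=[CH:2][N:6]=[C:1]1c1ccccc1.[N:5]#[N:9]`. On the left, C1 carries the phenyl group and stands next to the ring carbon with the methylselanyl group; it is also bonded to N6 and N9. C7, the other bridgehead, carries a hydrogen and is bonded to C2, N5 and a methylene carbon.

B: What has to change?

A: C1-N9 breaks and N5-C7 breaks, and N5 and N9 leave as dinitrogen. C7-C2 rises to a double bond, C1-N6 rises to a double bond, N5-N9 rises to a triple bond and C2-N6 drops to a single bond. A six-membered ring remains, with the phenyl group on C1 and the methylselanyl group on the ring carbon beside it. As drawn, from left to right, this step is a retro-Diels-Alder loss of dinitrogen from the bicyclic adduct of an azine and an alkene.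

B: Where do the geometries come from?

A: The saddle point and the minima on both sides were optimised at B3LYP-D3(BJ)/def2-SVP, and each other level is a single point on those geometries.

B: Then two questions. What does going to each other level do to the barrier, and what barrier stands at each level?

A: The level is B3LYP-D3(BJ)/def2-SVP in the gas phase and the energies are given in electronic energy, unless something else is named; a barrier is counted from the reactant at its lowest located minimum. Begin with the first single point: going from B3LYP-D3(BJ)/def2-SVP to B3LYP/6-31G(d)//B3LYP-D3(BJ)/def2-SVP, in electronic energy in the gas phase, lowers the barrier, counted from the reactant at its lowest located minimum, by 1.7 kcal/mol.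

B: And the dispersion term on its own?

A: At B3LYP-D3(BJ)/def2-SVP, in electronic energy, the D3(BJ) dispersion term raises the barrier, counted from the reactant at its lowest located minimum, by 1.3 kcal/mol.

B: The next basis set?

A: Going from B3LYP-D3(BJ)/def2-SVP to B3LYP-D3(BJ)/def2-TZVP//B3LYP-D3(BJ)/def2-SVP, in electronic energy in the gas phase, lowers the barrier, counted from the reactant at its lowest located minimum, by 1.9 kcal/mol.

B: Two levels remain.

A: Here the first of them: going from B3LYP-D3(BJ)/def2-SVP to M06-2X/6-31G(d)//B3LYP-D3(BJ)/def2-SVP, in electronic energy in the gas phase, raises the barrier, counted from the reactant at its lowest located minimum, by 2.5 kcal/mol. For the other one, going from B3LYP-D3(BJ)/def2-SVP to PBE0-D3(BJ)/def2-TZVP//B3LYP-D3(BJ)/def2-SVP, in electronic energy in the gas phase, raises the barrier, counted from the reactant at its lowest located minimum, by 1.9 kcal/mol.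

B: And the barriers themselves?

A: The barrier in electronic energy above the reactant at its lowest located minimum in the gas phase, always with the saddle point and the minima on both sides as optimised at B3LYP-D3(BJ)/def2-SVP, comes to 10.2 kcal/mol at B3LYP-D3(BJ)/def2-SVP, 8.5 kcal/mol at B3LYP/6-31G(d), 8.9 kcal/mol at B3LYP/def2-SVP, 8.3 kcal/mol at B3LYP-D3(BJ)/def2-TZVP, 12.8 kcal/mol at M06-2X/6-31G(d) and 12.1 kcal/mol at PBE0-D3(BJ)/def2-TZVP.

B: Now the reaction energies, level by level.

A: The step has a reaction energy of -38.8 kcal/mol in electronic energy between the separate, relaxed molecules of the two sides at B3LYP-D3(BJ)/def2-SVP in the gas phase. The first single point brings a reaction energy of -43.4 kcal/mol in electronic energy between the separate, relaxed molecules of the two sides at B3LYP/6-31G(d)//B3LYP-D3(BJ)/def2-SVP in the gas phase. Next stands a reaction energy of -45.1 kcal/mol in electronic energy between the separate, relaxed molecules of the two sides at B3LYP/def2-SVP//B3LYP-D3(BJ)/def2-SVP in the gas phase. Then comes a reaction energy of -44.4 kcal/mol in electronic energy between the separate, relaxed molecules of the two sides at B3LYP-D3(BJ)/def2-TZVP//B3LYP-D3(BJ)/def2-SVP in the gas phase. The calculation continues with a reaction energy of -36.7 kcal/mol in electronic energy between the separate, relaxed molecules of the two sides at M06-2X/6-31G(d)//B3LYP-D3(BJ)/def2-SVP in the gas phase. The list closes with a reaction energy of -34.4 kcal/mol in electronic energy between the separate, relaxed molecules of the two sides at PBE0-D3(BJ)/def2-TZVP//B3LYP-D3(BJ)/def2-SVP in the gas phase.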